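Let us put the step on the board: `c1(N(C)C)cccc(C(Nc2ccc(Br)c([c:2]2)N(C(c2cc(c(cc2)OC)OC)=O)C[CH:8]=[CH2:4])=O)c1>>c1(cccc(N(C)C)c1)C(Nc1ccc(Br)c2[c:2]1[C@H:8](CN2C(=O)c1cc(c(OC)cc1)OC)[CH2:4])=O`. C8-C2 forms, and C4-C8 falls to a single bond. The step is an attack of an aryl radical on an allyl group that closes a five-membered ring.

Now we look at what stands around the reacting atoms. C2 is the aryl carbon with the open valence. On one side of it is the ring carbon that carries the nitrogen of the allyl amide; on the other is the ring carbon that carries the second amide nitrogen. The bromine sits on the ring, next to the carbon bearing the allyl amide nitrogen. That nitrogen also carries a benzoyl group with two methoxy groups. C8 is the inner carbon of the alkene, joined to the methylene on that nitrogen, and C4 is the terminal methylene. In the product, C8 is a stereocentre in the new ring, and the unpaired electron stands on C4, outside that ring.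

How close do C8 and C2 come at the saddle point, and how far has the alkene stretched there? In the reactant, the alkene shows C4-C8 measuring 1.32 Å at the reactant end. For the saddle point we find C8-C2 measuring 2.33 Å at the transition state, alongside a C4-C8 distance of 1.35 Å at the transition state. For comparison, the calculation shows C8-C2 of length 1.52 Å at the product end and a C4-C8 distance of 1.49 Å in the path's last minimum.

What does reaching that geometry cost? For the energies we fix one convention: gas-phase electronic energy is meant, counted from the starting minimum. Coordinates and energies were produced by OrbMol v2 (a neural network potential). How high is the climb? The step has a 4.6 kcal/mol barrier. And where does the step finish? The calculation puts it at a -33.6 kcal/mol reaction energy, between the minima at either end. The barrier rests on a single initial conformer. The potential approximates ωB97M-V/def2-TZVPD.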